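`[Au+:1]<-1(<-[P:4](C(C)(C)C)(C)C(C)(C)C)<-[C:3](c2c3c([nH]c4c(NC)cccc34)cnc2[NH2:5])#[C:2]1C`

The organic partner is a carboline, and it is bound to Au1 through its alkyne, held side-on by C3 and C2. C3 sits on the pyridine ring of the carboline, C2 carries a methyl group, and the amino nitrogen N5 stands on the ring carbon next to the one bearing C3. The benzene ring at the far end carries a methylamino group, and the indole nitrogen keeps its hydrogen. The step reads: `[Au+:1]<-1(<-[P:4](C(C)(C)C)(C)C(C)(C)C)<-[C:3](c2c3c([nH]c4c(NC)cccc34)cnc2[NH2:5])#[C:2]1C>>[Au:1]([C:3]1=[C:2](C)[NH2+:5]c2c1c1c3c(c(NC)ccc3)[nH]c1cn2)<-[P:4](C(C)(C)C)(C(C)(C)C)C`

What happens here is the closure of a five-membered ring by a neighbouring heteroatom on a gold-bound alkyne. In the starting complex Au1 carries di-tert-butylmethylphosphine. Behind the coordinates and energies stands OrbMol v2, a neural network potential. As the drawing has it, C2-N5 forms while Au1-C2 breaks. The new ring is built from N5, C2, C3 and the two pyridine carbons that carry N5 and C3, and it is fused to the pyridine ring. In the final form Au1 sits on C3 alone, with the phosphine still attached through P4, and N5 bears two hydrogens and the positive charge. The whole is a singly charged cation, taken without a counterion.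

The drawing leaves several things open. How far is N5 from C2 at the saddle? Does Au1 let go of C2 early or late? What happens to the hold on C3? Does the alkyne stay a triple bond along the way? Does the P4-Au1-C3 line stay straight? C2-N5 passes from 2.28 Å in the transition structure to 1.50 Å at the end. Au1-C2 moves from 2.30 Å through 2.61 Å at the transition state to 3.01 Å. Au1-C3 is 2.12 Å in the transition structure, against 2.32 Å at the start and 2.07 Å at the end. At the start C3-C2 is 1.23 Å, at the saddle point 1.26 Å, at the end 1.34 Å. The angle Au1-C3-C2 is 74° at the start, 98° at the saddle point and 122° at the end. The angle P4-Au1-C3 is 177° both at the saddle point and at the end. Au1-P4 passes from 2.30 Å at the start to 2.31 Å in the transition state and to 2.32 Å at the end.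

How much energy does the step ask for, and how much does it give back? OrbMol v2 aims to copy ωB97M-V/def2-TZVPD; a small network trained at that level on like steps corrected the electronic energies. The electronic energies hold no zero-point energy. The scale is gas-phase electronic energy, from the starting form, save where noted. The ring formation costs a barrier of 20.7 kcal/mol in electronic energy. The path was followed from a single starting conformer. The same climb carries a free energy barrier of 21.5 kcal/mol at 298 K and one atmosphere (low modes after Grimme). The thermal terms stem from the uncorrected potential. Counted from the start, the final form is 3.8 kcal/mol lower in electronic energy. The final form faces a barrier that comes to 24.5 kcal/mol in electronic energy for the way back. In free energy at 298 K, end minus start is 0.4 kcal/mol.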